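`C/[N+:2]([CH2-:8])=[CH:1]\C#N.C[CH:4]=[CH2:3]>>C[N:2]1[CH2:8][C@@H:4](C)[CH2:3][C@@H:1]1C#N`

`C/[N+:2]([CH2-:8])=[CH:1]\C#N.CN(C)C(=O)[CH:4]=[CH2:3]>>CN(C)C(=O)[C@H:4]1[CH2:8][N:2](C)[C@H:1](C#N)[CH2:3]1`

Taken from left to right as drawn, the one reaction is a 1,3-dipolar cycloaddition of an azomethine ylide to an alkene and so is the other.

Both left-hand sides hold the same ylide. Its N2 carries a methyl group, a formal plus charge and a double bond to C1, the carbon with the cyano group; its C8 is a methylene end with a formal minus charge. Beside the ylide stands an alkene, with C3 as its methylene end and C4 as its substituted carbon. The right-hand side of each reaction is one neutral molecule: a ring of five atoms, running N2, C8, C4, C3, C1. That ring closes through two new bonds, C1-C3 and C8-C4, which the left-hand side lacks. C3-C4 drops to a single bond, and the double bond between the ylide's nitrogen and its cyano-bearing carbon is single on the right as well. No bond is gone altogether. The one group changed sits on C4: in the methyl member it is a methyl group, in the dimethylcarbamoyl member a dimethylcarbamoyl group. On the left it stands on the alkene carbon C4; on the right it stands on the same C4, now a ring carbon bonded to C3 and C8. Each side thus has it directly on an atom whose bonds change.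

Structures are not part of the comparison: reactants and products are those of B3LYP-D3(BJ)/def2-SVP, and so are the harmonic frequencies; both reaction energies are defined alike: the difference between the separate, relaxed molecules of the two sides, with the left-hand side subtracted; the level B3LYP-D3(BJ)/def2-SVP and the gas phase are common to the four reaction energies; reaction energies are ranked with their signs, the more negative being the lower, and not ranked at 1.0 kcal/mol or less apart; in the free energies the temperature is 298.15 K and each molecule is an ideal gas at 1 atm; two molecules end as one in both reactions: translation and rotation are given up for vibration, a loss of entropy that the free energy counts and the electronic energy does not.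

In electronic energy, -56.7 kcal/mol is computed as the reaction energy of the methyl member, -58.7 kcal/mol as that of the dimethylcarbamoyl member: a difference of 2.0 kcal/mol, and the dimethylcarbamoyl member lies lower.

The methyl member has a reaction energy of -39.3 kcal/mol in free energy, the dimethylcarbamoyl member one of -39.5 kcal/mol; the two differ by 0.2 kcal/mol: too close to call.

The difference, the dimethylcarbamoyl member's reaction energy less the methyl member's, is what a formal exchange would cost or give: the dimethylcarbamoyl member's reaction forwards together with the methyl member's backwards.

From electronic energy to free energy, +17.4 kcal/mol is the shift of the methyl member's reaction energy and +19.2 kcal/mol that of the dimethylcarbamoyl member's; that takes the difference from -2.0 kcal/mol to -0.2 kcal/mol: a change of 1.8 kcal/mol.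

From 354 reactions of this class 381 pairs were formed and counted: the median shift of a reaction energy is 18.6 kcal/mol in size, the median change of a difference 0.5 kcal/mol; eight in ten differences change by 1.0 kcal/mol or less; a lower member is named in electronic energy in 298 pairs; in free energy that member stays lower in 278, gives way in none, and the call is too close in 20; this pair is part of that count.

For a pair of the class that was not counted, carry the difference in electronic energy over unchanged; eight times out of ten the difference in free energy lies within 1.0 kcal/mol of that; of the 298 ranked pairs the ranking survives in 278; the 0.5 kcal/mol of a difference compares with 18.6 kcal/mol for a reaction energy on its own: at least double; the counts compare one setting with the other and give no verdict on the harmonic treatment.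

Carried over unchanged, this pair's difference would be off by 1.8 kcal/mol, outside the 1.0 kcal/mol allowed; and a ranking is possible in electronic energy (the dimethylcarbamoyl member lower) but not in free energy.

How often such an estimate holds was counted on some computed cases of the class; for further cases it may hold less often.

On the same geometries the more reliable ωB97M-V/def2-TZVP gives electronic reaction energies of -64.1 kcal/mol for the methyl member and -66.6 kcal/mol for the dimethylcarbamoyl member.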